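The ring in which the bonds change holds five atoms at the transition state, and all five can be picked out in the reaction as drawn: `C/[CH:2]=[S+:9]/[O-:8].O=C(c1ccco1)[CH:5]=[CH2:3]>>C[C@@H:2]1[S:9][O:8][CH2:3][C@H:5]1C(=O)c1ccco1`. Start on the left. The small molecule is a sulfine. C2 carries a methyl group and one hydrogen and is double-bonded to S9; S9 carries a formal plus charge and is bonded to O8, which carries a formal minus charge. That gives a chain of three atoms, C2, S9 and O8, with C2 and O8 at its ends.

The other molecule is a vinyl ketone. Its carbonyl carbon is bonded to a furan ring on one side and to C5 on the other, and C5 is double-bonded to the terminal methylene carbon C3. The two ends of the chain meet the two alkene carbons: C2 joins C5, and O8 joins C3. Two bonds form, C2-C5 and O8-C3. C2-S9 drops to a single bond. C5-C3 drops to a single bond. S9-O8 is drawn as a single bond on both sides of the arrow, and the formal charges on S9 and O8 are gone in the product as drawn.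

The product is a saturated ring of five atoms: one sulfur, one oxygen and three carbons. Going round it, S9 is bonded to O8, O8 to C3, C3 to C5, and C5 to C2, which closes back onto S9. C2 keeps its methyl group and C5 keeps the furyl ketone, so these two groups stand on neighbouring ring carbons, and both carbons are drawn with a defined configuration. The saddle point between the two sides is the exo one, with the ketone's carbonyl group s-trans to the C5-C3 double bond. How high is the barrier to this ring closure?

Energies are electronic, at B3LYP-D3(BJ)/def2-SVP; the barrier is counted from the complex of the two partners; each number in a solvent rests on single points at the gas-phase geometries and is set against the gas phase; 0.5 kcal/mol or less counts as about the same. The calculation gives this step a barrier of 13.6 kcal/mol in the gas phase. The furan ring and the carbonyl group stand outside the ring of changing bonds. For acetonitrile, the conductor-like model raises the barrier by 0.6 kcal/mol; SMD leaves it unchanged to the tenth of a kcal/mol: the second counts as about the same as in the gas phase. For toluene, the conductor-like model raises the barrier by 0.3 kcal/mol; SMD lowers it by 0.1 kcal/mol: both count as about the same as in the gas phase. In the conductor-like model the barrier comes out about the same in acetonitrile and in toluene: 0.3 kcal/mol apart. The charges are IAO charges. The labelled atoms are C2, S9 and O8 of the sulfine and C5 and C3 of the vinyl ketone; at them C2-C5 forms, O8-C3 forms, C2-S9 drops to a single bond and C5-C3 drops to a single bond. Signs aside, the labelled atoms bear 0.52 e less charge at the transition state than at the reactant end of the path. Of every 100 steps computed alike whose labelled atoms bear over 0.10 e less charge, signs aside, at the transition state, acetonitrile in the conductor-like model lowers the barrier in 31, leaves it about the same in 35 and raises it in 34: this step is one of the 34 with the higher barrier; in SMD acetonitrile leaves this step's barrier about the same. The def2-SVP basis is too small for the bonds of oxidised sulfur. B3LYP-D3(BJ)/def2-SVP puts this step's gas-phase barrier too low: on the same geometries ωB97M-V/def2-TZVP gives 21.9 kcal/mol.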